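`COC(OC)[C:4]1=[CH:2][C:6](=[O:5])[C:8](=[O:9])[O:1]1`

A dimethoxymethyl group sits on C4, the ring carbon that also carries the ring oxygen O1 and a double bond to C2, in this reaction: `COC(OC)[C:4]1=[CH:2][C:6](=[O:5])[C:8](=[O:9])[O:1]1>>COC(OC)[C:4]([CH:2]=[C:6]=[O:5])=[O:1].[C-:8]#[O+:9]`. As drawn, from left to right, this step is a loss of carbon monoxide from a furan-2,3-dione to an alpha-oxoketene.

What does the ring of the reactant hold? It is a five-membered ring of O1, C4, C2, C6 and C8. C2 bears one hydrogen and stands between C4 and C6. C6 carries O5 as a ketone carbonyl group. C8 carries O9 as a carbonyl group and is also joined to O1, so C8 is the carbonyl carbon of a cyclic ester. The two carbonyl carbons, C6 and C8, are direct neighbours in the ring.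

Which atoms leave the ring? C8 and O9 leave as carbon monoxide. C8 is held in the ring by two bonds, O1-C8 and C8-C6. Both of these bonds break, and the ring opens. No new sigma link appears between any two atoms of the step. C8-O9 is drawn as a double bond in the reactant and as a triple bond in carbon monoxide.

What becomes of the open chain of O1, C4, C2, C6 and O5? O1-C4 rises to a double bond, which gives a ketone carbonyl group at C4, and C4 still bears the dimethoxymethyl group. C2-C4 drops to a single bond. C6-C2 rises to a double bond, so C6 now has double bonds to both C2 and O5 and is the ketene carbon, while C2 still bears its hydrogen. The two methoxy groups are drawn alike on both sides.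

Both barriers are electronic energies in the gas phase, counted from the reactant at its lowest located minimum, on geometries from B3LYP-D3(BJ)/def2-SVP. The barrier of this step: 25.7 kcal/mol at B3LYP-D3(BJ)/def2-SVP; 26.9 kcal/mol at ωB97M-V/def2-TZVP; the move, +1.2 kcal/mol. Eight of ten of the 219 steps of its class computed alike show a move between -2.4 kcal/mol and +0.3 kcal/mol, with a median of -0.5 kcal/mol: this step lies over the upper end of that span. Between B3LYP-D3(BJ)/def2-SVP and ωB97M-V/def2-TZVP the class's median move is small, -0.5 kcal/mol: on a next step of this class computed alike it is the allowance that counts: 1.9 kcal/mol around the barrier at B3LYP-D3(BJ)/def2-SVP with the median added, as in eight of ten or more of these steps. Held against this step: the sum, 25.2 kcal/mol, lies 1.7 kcal/mol from the barrier at ωB97M-V/def2-TZVP, 26.9 kcal/mol: inside the allowance.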